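How high is the barrier when a carbamate oxygen takes a hydrogen from a methyl group of its own tert-butyl group? The reaction as drawn is `C(#N)C1[C@H](C(C(=O)Nc2ccccc2OC)=C(N(C=1SCC)[C:4](=[O:8])[O:9][C:7](C)(C)[CH3:2])C)c1ccccc1Cl>>[C:4](N1C(C)=C(C(=O)Nc2ccccc2OC)[C@@H](C(=C1SCC)C#N)c1c(Cl)cccc1)(=[O:9])[OH:8].[CH2:2]=[C:7](C)C`. As drawn, the step is a loss of isobutene from a tert-butyl carbamate.

The reactant contains a six-membered ring with one nitrogen, and that nitrogen carries the carbamate group. The ring carbons bear an ethylthio group, a cyano group, a chlorophenyl group, an amide group and a methyl group. In the carbamate group, C4 is doubly bonded to O8 and singly bonded to O9. O9 is bonded to C7, which bears two methyl groups and the methyl carbon C2, and H2 is one of the hydrogens on C2. Two bonds break and one forms: O9-C7 and C2-H2 break, and O8-H2 forms. In the same step C4-O8 becomes single, while C4-O9 and C7-C2 each rise to a double bond.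

Where does H2 stand between C2 and O8 in the transition structure? How long are the two breaking bonds there? In the reactant they appear as O9-C7 measuring 1.47 Å at the reactant end of the path and C2-H2 measuring 1.09 Å at the reactant end of the path. The calculation places O8-H2 at 1.42 Å and O9-C7 at 2.25 Å and C2-H2 at 1.25 Å at the saddle.

Here Wiberg bond orders were computed with GFN2-xTB. Which of the two breaking bonds keeps more of its bond order at the saddle point, and what has O8-H2 gained? The computed values are O8-H2 with a bond order of 0.27 in the transition state, O9-C7 with a bond order of 0.16 and C2-H2 with a bond order of 0.54. On the carbamate side the computed structure has C4-O8 with a bond order of 1.37 and C4-O9 with a bond order of 1.48, and on the other side of the broken carbon-oxygen link stands C7-C2 with a bond order of 1.37.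

What does this arrangement of atoms cost, and where does the step finish? Behind both energies and geometries stands OrbMol v2 (a neural network potential). The potential was trained to match ωB97M-V/def2-TZVPD. A small network taught on like steps at the potential's target DFT level corrected each electronic energy. From here on, energies are gas-phase free energy (1 atm, 298 K, low modes after Grimme), counted from the path's first minimum. The calculation gives a 34.5 kcal/mol barrier. The step as a whole carries an energy of reaction of 9.9 kcal/mol, between the two end minima, the products staying together as one complex. The path was followed from a single starting conformer. Thermal terms stem from the potential without the correction.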